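`C/[C:8](=[CH:7]\N)[CH:4](C)[CH:5]=O`

The bonds change among four atoms, C4, C5, C7 and C8, and at the saddle point these reacting atoms form a ring of four atoms. What has to be known about the step is read from the structures. The reactant is `C/[C:8](=[CH:7]\N)[CH:4](C)[CH:5]=O`. In it C8 is doubly bonded to C7, C7 carries the amino group, C8 carries a methyl group and is joined to C4, and C4 carries a methyl group and the aldehyde carbon C5. The product is `C[C:8]1([CH:5]=O)[CH:7](N)[CH:4]1C`. There the aldehyde carbon C5 sits on C8, and C4, C7 and C8 are joined in a three-membered carbon ring.

Which bonds must change for that? C4-C7 forms. C8-C5 forms. C4-C5 breaks. C8-C7 drops to a single bond. The aldehyde group thus passes from C4 to its neighbour C8, while C4 takes C7 as a new partner.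

A sceptic then asks what a barrier for this step is worth as a number. At which level were the structures found, from where is the height counted, and what does each other level say on the same structures? How high is the saddle point above the reactant, and by how much does the answer differ with the level named beside it? The convention must stand before any height is given: the level is B3LYP-D3(BJ)/def2-SVP in the gas phase and the energies are given in electronic energy, unless something else is named; a barrier is counted from the minimum at the reactant end of the path.

With that fixed, the heights can be set side by side: on the geometries optimised at B3LYP-D3(BJ)/def2-SVP, the saddle point's and those of the minima on both sides, the barrier in electronic energy above the minimum at the reactant end of the path in the gas phase comes to 65.5 kcal/mol at B3LYP-D3(BJ)/def2-SVP, 65.7 kcal/mol at B3LYP/def2-SVP, 62.8 kcal/mol at M06-2X/def2-TZVP and 64.8 kcal/mol at ωB97M-V/def2-TZVP.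

What about the energy between the two ends of the path? The geometry's own level yields a 10.1 kcal/mol reaction energy in electronic energy between the minima at the two ends of the path at B3LYP-D3(BJ)/def2-SVP in the gas phase. With the dispersion term left out, the single points give a 10.3 kcal/mol reaction energy in electronic energy between the minima at the two ends of the path at B3LYP/def2-SVP//B3LYP-D3(BJ)/def2-SVP in the gas phase. The next level in the series returns a 7.1 kcal/mol reaction energy in electronic energy between the minima at the two ends of the path at M06-2X/def2-TZVP//B3LYP-D3(BJ)/def2-SVP in the gas phase. The fourth level has an 8.3 kcal/mol reaction energy in electronic energy between the minima at the two ends of the path at ωB97M-V/def2-TZVP//B3LYP-D3(BJ)/def2-SVP in the gas phase.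

Now the shifts of the barrier against the geometry's own level, in the same order. What does the dispersion term alone do? Here at B3LYP-D3(BJ)/def2-SVP, in electronic energy, the D3(BJ) dispersion term moves the barrier, counted from the minimum at the reactant end of the path, by 0.3 kcal/mol, which counts as about the same. What does the next change of level do? The calculation finds that going from B3LYP-D3(BJ)/def2-SVP to M06-2X/def2-TZVP//B3LYP-D3(BJ)/def2-SVP, in electronic energy in the gas phase, lowers the barrier, counted from the minimum at the reactant end of the path, by 2.7 kcal/mol. And the remaining one? For this saddle point, going from B3LYP-D3(BJ)/def2-SVP to ωB97M-V/def2-TZVP//B3LYP-D3(BJ)/def2-SVP, in electronic energy in the gas phase, moves the barrier, counted from the minimum at the reactant end of the path, by 0.7 kcal/mol, which counts as about the same.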